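`c1cc(Nc2ncnc3c2[n:1]cn(NC(c2ccncc2)=O)/c3=N/[H])ccc1.c1cc(ccc1[CH2:5][Br:8])F`

How high is the barrier for N1 of the substrate to bond to C5 of the fluorobenzyl bromide?

The step as drawn: `c1cc(Nc2ncnc3c2[n:1]cn(NC(c2ccncc2)=O)/c3=N/[H])ccc1.c1cc(ccc1[CH2:5][Br:8])F>>c1(Nc2ccccc2)ncnc2c1[n+:1](cn(NC(=O)c1ccncc1)/c2=N/[H])[CH2:5]c1ccc(F)cc1.[Br-:8]`

As drawn, the step is a displacement of halide from an alkyl halide by a pyridine-type ring nitrogen.

Which bonds change? N1-C5 forms and C5-Br8 breaks. No other bond changes between the two sides. On the product side N1 bears a formal positive charge and bromine stands apart as bromide.

What sits around the reacting atoms? The substrate is built from two fused six-membered rings. N1 is a ring nitrogen bonded to a fusion carbon and to a ring carbon that carries one hydrogen. Beyond that ring carbon lies a second ring nitrogen, which bears the amide nitrogen of the pyridine-carbonyl group. Next to the fusion carbon, in the other ring, stands the carbon with the phenylamino group. C5 is a methylene carbon, bonded to Br8 and to the fluorophenyl ring, with the fluorine para to it.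

How long are the two bonds at the transition state? The reactant side has C5-Br8 at 1.96 Å at the reactant end. The saddle point shows lengths of 1.91 Å for N1-C5 and 2.67 Å for C5-Br8 at the saddle. The product side has N1-C5 at 1.51 Å at the path's end.

What do these lengths amount to in bonding? Here GFN2-xTB supplied the Wiberg bond orders and the charges. The transition state carries an N1-C5 bond order of 0.40 at the saddle and a C5-Br8 bond order of 0.40.

Which partner gives electrons to the other? The substrate has given up charge at the saddle point, and the fluorobenzyl bromide has taken up charge at the transition state.

That leaves the height of the barrier. Both energies and geometries rest on OrbMol v2, which is a neural network potential. In what comes now, the zero is the complex of the two partners, in gas-phase electronic energy, except where stated. The calculation shows a barrier of 37.1 kcal/mol. The path was followed from one starting conformer. The potential approximates ωB97M-V in def2-TZVPD.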